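Take the reactant end of the path, before any bond has started to change. The molecule there is `C[C@:1]1([CH:6]=O)[CH:8]=[CH:4][CH:2]=[C:5]1OC(F)(F)F`, and the other end of the path holds `C[C:1]1=[CH:8][CH:4]=[CH:2][C@@:5]1(OC(F)(F)F)[CH:6]=O`. As drawn, from left to right, this step is a [1,5]-sigmatropic shift of an acyl group around a cyclopentadiene ring.

What does the ring look like at the reactant end? It has five atoms: C1, C8, C4, C2 and C5, in that order around the ring. C1 is the one ring atom with four single bonds. The other four ring atoms carry two double bonds, one between C8 and C4, the other between C2 and C5. A single bond joins C4 and C2, and a single bond from C5 back to C1 closes the ring.

What sits on the atoms where the change happens? C1 carries a methyl group and the formyl group, whose carbon is C6, with one hydrogen and a doubly bonded oxygen. C5, a ring neighbour of C1, carries a trifluoromethoxy group, joined through its oxygen, and no hydrogen. C8, C4 and C2 each carry one hydrogen. C8 is the other ring neighbour of C1, and C2 is the other ring neighbour of C5.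

Which bonds form and which break? There is one of each. C6-C5 forms, and C6-C1 breaks. The formyl group leaves C1 and ends on C5, attached through C6 at both ends of the path. The methyl group stays on C1, and the trifluoromethoxy group stays on C5. In the product, C5 carries the formyl group and the trifluoromethoxy group and is the ring atom with four single bonds, while C1 carries the methyl group alone.

What becomes of the double bonds of the ring? C1-C8 rises to a double bond, and C2-C4 rises to a double bond. C5-C2 drops to a single bond, and C4-C8 drops to a single bond. The ring keeps its five atoms and its two double bonds, which now lie between C1 and C8 and between C2 and C4. The bond between C1 and C5 is drawn single at both ends of the path.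

What else differs between the two drawings? C1 is a stereocentre in the reactant, and C5 is a stereocentre in the product. Within the methyl group, the formyl group and the trifluoromethoxy group, the drawn bonds are the same at both ends.

A bond's progress is the share made of its change in Wiberg bond order from end to end of the path; the energies, electronic, in the gas phase, at B3LYP-D3(BJ)/def2-SVP, count from the minimum at the reactant end of the path. 15.9 kcal/mol is the barrier, +3.1 kcal/mol the reaction energy. The saddle point has C6-C5 at 1.91 Å (bond order 0.41) and C6-C1 at 1.93 Å (bond order 0.40).

At the saddle point the two forming and breaking bonds have come 52% of their way on the mean; its class, 97 steps computed alike, has a median of 50%, with eight of ten from 48% to 52%: this step lies at the upper edge of that span, within a point of its end. Of these steps the half with a reaction energy of -1.7 kcal/mol or under has its saddle points at a median of 49%, the other half at 50%: within a point of each other: in this class the two halves do not part; this step is of the half with the higher reaction energies. Three classes, computed alike and ordered by their median reaction energies, each with that median and, behind it, the median of how far the bonds have come at its saddle points: a 1,3-dipolar cycloaddition of a sulfine (a thiocarbonyl oxide) to an alkene, 449 steps: -32.0 kcal/mol, 37%; a 1,3-dipolar cycloaddition of an azimine to an alkene, 183 steps: -29.1 kcal/mol, 39%; this step's class, 97 steps: -1.7 kcal/mol, 50%. A next step of this step's class has 2 points to allow for around the class's median: eight of ten or more of its steps keep within that. At the more reliable ωB97M-V/def2-TZVP the median reaction energy for the 1,3-dipolar cycloaddition of a sulfine to an alkene would be about -28 kcal/mol in place of -32.0 kcal/mol.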